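`C[C:7]#[N+:9][N-:8]c1ccccc1.C[N:3]=[CH2:4]`

How far along its path does the saddle point of this step lie, and does the step go with its class?

Look at the ring of atoms in which the bonds change: at the saddle point the reacting atoms C7, N9, N8, C4 and N3 form a ring of five atoms, and the reaction as drawn is `C[C:7]#[N+:9][N-:8]c1ccccc1.C[N:3]=[CH2:4]>>C[C:7]1=[N:9][N:8](c2ccccc2)[CH2:4][N:3]1C`.

As drawn, from left to right, this step is a 1,3-dipolar cycloaddition of a nitrile imine to an imine.

Let us take the two partners one at a time. The nitrile imine is `C[C:7]#[N+:9][N-:8]c1ccccc1`. Read along its chain of three reacting atoms: C7, N9, N8. C7 carries a methyl group and is drawn with a triple bond to N9. N9 bears a formal positive charge and carries no substituent. N8 bears a formal negative charge and carries a phenyl group. So the chain has a methyl group on one end atom and a phenyl group on the other.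

The imine is `[CH2:4]=[N:3]C`. Its two reacting atoms are N3 and C4, joined by a double bond. N3 carries a methyl group, and C4 is a methylene end, with two hydrogens and no other group.

Now join the partners. Two bonds form: C7-N3 and N8-C4. The carbon end of the chain thus goes to the imine nitrogen, and the nitrogen end of the chain goes to the methylene carbon. C7-N9 drops to a double bond. N3-C4 drops to a single bond. Nothing breaks as drawn, so all five reacting atoms stay in one molecule, the product `CC1=NN(c2ccccc2)CN1C`, which is drawn with no formal charges.

Go round that product from C7, which keeps its methyl group. Next comes N9, still without a substituent, then N8 with its phenyl group, then C4 with its two hydrogens, then N3 with its methyl group, and so back to C7. The new bond C7-N3 therefore joins two atoms that each bear a methyl group. The new bond N8-C4 joins the atom bearing the phenyl group to the methylene end.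

Counted from the complex of the two partners, the energies are electronic, at B3LYP-D3(BJ)/def2-SVP in the gas phase; how far a bond has come is measured by the share made of its change in Wiberg bond order from end to end of the path.

This step's barrier is 8.2 kcal/mol and its reaction energy -54.0 kcal/mol.

The saddle point has C7-N3 at 2.12 Å (bond order 0.27) and N8-C4 at 2.55 Å (bond order 0.14).

19%: so far, on the mean, the two forming bonds have come at the saddle point; over 39 steps of the class, computed alike, the median is 21%, and the middle eight tenths run from 19% to 24%: this step lies at the lower edge of that span, within a point of its end.

Halved at the median of their reaction energies, -52.4 kcal/mol, these steps show a median of 20% at the saddle points of the more downhill half and of 22% in the other half: 2 points apart, the more downhill half the less far along, but step by step the tie is weak (a correlation of +0.39 between reaction energy and progress; under +0.50): in this class the two halves do not part clearly; this step is of the more downhill half.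

Over 154 classes computed alike the classes' saddle points lie at a median of 26% in the most downhill third of the classes, by their median reaction energies (-108.0 kcal/mol to -35.0 kcal/mol), of 39% in the middle third and of 51% in the third at the uphill end (-10.0 kcal/mol to +38.3 kcal/mol); this step's class, at -52.4 kcal/mol, stands in the first third; for related steps textbooks know this direction, the more downhill the earlier the saddle point, as the Hammond postulate.

In this step's class the bonds have come within 3 points of the class's median in eight of ten or more of the steps: so much to allow for on a next step of the class.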